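Student: When you quote "the barrier" for this ring closure, which number do you mean?

Tutor: Look at the drawn structures before any number. In `Fc1c(F)c(F)c([C:2]([CH:8]=[C:10]=[O:9])=[O:4])c(F)c1F` the carbon C2 carries the pentafluorophenyl ring and the ketone oxygen O4, and through C8 it is joined to the ketene carbon C10, which bears O9. The partner `[CH2:1]=[O:5]` is formaldehyde, with nothing but hydrogens on C1. To reach `Fc1c(F)c(F)c([C:2]2=[CH:8][C:10](=[O:9])[O:5][CH2:1][O:4]2)c(F)c1F`, the bond O4-C1 forms and the bond C10-O5 forms. In the product C2-C8 rises to a double bond, while O4-C2, C8-C10 and C1-O5 each drop to a single bond. The product ring has six members.

A forecaster who saw only these structures expected O5 to attack C10. It reasoned that the neighbouring carbonyl group and the fluorinated ring should make that carbon still more open to attack. The forecaster thought that formaldehyde would approach freely since it carries no alkyl groups, and it guessed a barrier at the low end for cycloadditions. For the reaction energy, the forecaster argued that two pi bonds would be traded for two carbon-oxygen sigma bonds. It reasoned that the cumulated ketene should turn into a more stable ester-like carbonyl in an unstrained ring, so it expected a clear release of energy.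

Now a convention is needed: what follows is electronic energy at ωB97M-V/def2-TZVP on geometries from B3LYP-D3(BJ)/def2-SVP in the gas phase wherever nothing else is named, with each barrier counted from the separated molecules. For the saddle point the calculation gives a barrier in electronic energy above the separated molecules at ωB97M-V/def2-TZVP//B3LYP-D3(BJ)/def2-SVP in the gas phase that comes to 2.9 kcal/mol. On that height, the blind forecast of 11.0 kcal/mol for the barrier in electronic energy above the separated molecules at ωB97M-V/def2-TZVP//B3LYP-D3(BJ)/def2-SVP in the gas phase was 8.1 kcal/mol too high. The blind forecast of -27.0 kcal/mol for the reaction energy in electronic energy between the separate, relaxed molecules of the two sides at ωB97M-V/def2-TZVP//B3LYP-D3(BJ)/def2-SVP in the gas phase was 8.0 kcal/mol too high.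

The other correct answers come from changing the kind of energy. With vibrations in their ground state included, going from electronic energy to electronic energy with zero-point energy at B3LYP-D3(BJ)/def2-SVP in the gas phase raises the barrier, counted from the separated molecules, by 2.3 kcal/mol. The enthalpy of activation is the difference in heat content between the saddle point and the starting molecules, thermal energy included. Here going from electronic energy to enthalpy at B3LYP-D3(BJ)/def2-SVP in the gas phase raises the barrier, counted from the separated molecules, by 1.3 kcal/mol. The next kind has a barrier in free energy (harmonic, 1 atm) above the separated molecules at ωB97M-V/def2-TZVP//B3LYP-D3(BJ)/def2-SVP in the gas phase that comes to 16.5 kcal/mol. Treating the low modes differently leaves a barrier in free energy (low modes after Grimme, 1 atm) above the separated molecules at ωB97M-V/def2-TZVP//B3LYP-D3(BJ)/def2-SVP in the gas phase that comes to 16.8 kcal/mol. With the other standard state, the same treatment yields a barrier in free energy (low modes after Grimme, 1 M) above the separated molecules at ωB97M-V/def2-TZVP//B3LYP-D3(BJ)/def2-SVP in the gas phase that comes to 14.9 kcal/mol.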